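`COC(=O)[C:3]#[N+:7][N-:9]C.c1ccc([C:4]#[CH:1])nc1`

We have two bonds to make on this board, C3-C4 and N9-C1, and nothing on the drawing has to break outright. Here is the whole reaction as drawn: `COC(=O)[C:3]#[N+:7][N-:9]C.c1ccc([C:4]#[CH:1])nc1>>COC(=O)[c:3]1[n:7][n:9](C)[cH:1][c:4]1-c1ccccn1`. As drawn, from left to right, this step is a 1,3-dipolar cycloaddition of a nitrile imine to an alkyne.

Let us read the partners atom by atom. In `COC(=O)[C:3]#[N+:7][N-:9]C`, C3 carries the ester group and is joined by a triple bond to N7, which bears a formal positive charge. N7 is joined to N9, which bears a formal negative charge and the methyl group. In `c1ccc([C:4]#[CH:1])nc1`, C4 carries the pyridine ring, at the ring carbon next to the ring nitrogen, and a triple bond joins C4 to C1, the terminal carbon with its hydrogen.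

On the right, `COC(=O)[c:3]1[n:7][n:9](C)[cH:1][c:4]1-c1ccccn1` has a ring of five atoms, running C3, N7, N9, C1, C4 and back to C3. C3 still holds the ester group, C4 still holds the pyridine ring, N9 still holds the methyl group, and C1 still holds its hydrogen. The triple bonds C3-N7 and C4-C1 of the left side are ring bonds on the right, and N7-N9 is a ring bond as well.

Now we need numbers, and we settle the terms once for the whole walk. The setting, unless another is named: electronic energy, B3LYP-D3(BJ)/def2-SVP, the gas phase, with a barrier measured from the complex of the two partners. Bond orders are Wiberg bond orders in the IAO basis and charges are IAO charges.

We put one finger on C3 and C4 and another on N9 and C1. In the calculation, at 1% of the stretch of the path in which the bonds change, the electronic energy at B3LYP-D3(BJ)/def2-SVP in the gas phase is 10.2 kcal/mol above the complex of the two partners, with C3-C4 at 2.61 Å (bond order 0.06), N9-C1 at 2.62 Å (0.07).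

Now for the top of the climb. Where along the stretch does the transition state lie? The transition state comes at 22% of the stretch of the path in which the bonds change. How high does that saddle point stand? The climb comes out as a 12.9 kcal/mol barrier at B3LYP-D3(BJ)/def2-SVP in the gas phase, in electronic energy, above the complex of the two partners. Beside it we set a 14.0 kcal/mol barrier at ωB97M-V/def2-TZVP//B3LYP-D3(BJ)/def2-SVP in the gas phase, in electronic energy, above the complex of the two partners. How far have the bond changes come at that saddle point? Judged by how far the bond changes have come at the transition state, 16% on average (under 40% early, over 60% late), the transition state is early; the per cent of the stretch says where it lies on the way, which is another measure. Along the path the bonds change in one stage.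

Now we return to C3-C4 and N9-C1 on the far side of the saddle point. On the computed path, at 74% of the stretch of the path in which the bonds change, the electronic energy at B3LYP-D3(BJ)/def2-SVP in the gas phase is 39.9 kcal/mol below the complex of the two partners, with C3-C4 at 1.63 Å (bond order 1.00), N9-C1 at 1.81 Å (0.90). At 74% of that stretch the path is not yet at its end: the energy there lies 61.6 kcal/mol above the minimum at the product end of the path. For the path from end to end, the calculation gives a reaction energy of -101.5 kcal/mol at B3LYP-D3(BJ)/def2-SVP in the gas phase, in electronic energy, between the minima at the two ends of the path.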